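The bonds to be made and changed stand in the labels of `CC(=O)[N-:3][N+:8](C)=[CH2:9].CC(=O)N[CH:1]=[CH2:5]>>CC(=O)N[C@H:1]1[CH2:9][N:8](C)[N:3](C(C)=O)[CH2:5]1`: C9-C1 forms, N3-C5 forms, C9-N8 drops to a single bond, and C1-C5 drops to a single bond.

What does the labelled chain carry at the start? In `[CH2:9]=[N+:8](C)[N-:3]C(C)=O` the chain runs from C9, a methylene end, through N8 to N3. N8 carries a methyl group and a formal positive charge, and it is double-bonded to C9. N3 carries an acetyl group and a formal negative charge, and it is singly bonded to N8. The two ends of this open chain, C9 and N3, are the atoms that take up new bonds.

What does the other partner offer? `[CH2:5]=[CH:1]NC(C)=O` has one carbon-carbon double bond, C1-C5. C1 carries the nitrogen of an acetamide group and one hydrogen, and C5 is a methylene end. So two ring atoms come from this partner and three from the other.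

How do the ends pair up? C9 attaches to C1, the carbon with the acetamide nitrogen, and N3 attaches to C5, the methylene end. The two methylene groups of the product are thus C9 and C5, and C1 stands between them.

What comes out? `CC(=O)N[C@H:1]1[CH2:9][N:8](C)[N:3](C(C)=O)[CH2:5]1` holds a five-membered ring. Going round it, one meets C1, C9, N8, N3 and C5, and then C1 again. The nitrogen-nitrogen bond stays in place, N3 keeps its acetyl group, N8 keeps its methyl group, and the drawn product bears no formal charges. C1 keeps the acetamide nitrogen and is the one stereocentre as drawn. Both new bonds belong to the same step, and its transition state has the endo shape.

Energies are electronic, at B3LYP-D3(BJ)/def2-SVP; the barrier is counted from the complex of the two partners; each number in a solvent rests on single points at the gas-phase geometries and is set against the gas phase; 0.5 kcal/mol or less counts as about the same. For that endo transition state the calculation gives a barrier of 21.0 kcal/mol in the gas phase.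

With the conductor-like model, acetonitrile lowers the barrier by 0.6 kcal/mol; toluene lowers it by 0.2 kcal/mol: the second counts as about the same as in the gas phase. With SMD, acetonitrile lowers the barrier by 0.2 kcal/mol; toluene lowers it by 0.1 kcal/mol: both count as about the same as in the gas phase. For each solvent the two continuum models, the conductor-like one and SMD, give barriers within 0.5 kcal/mol of each other.

By charge is meant the IAO charge. The labelled atoms are C9, N8 and N3 of the open chain and C1 and C5 of the vinyl group as drawn: C9-C1 forms and N3-C5 forms at them, C9-N8 drops to a single bond and C1-C5 drops to a single bond. Signs aside, the labelled atoms bear 0.20 e less charge at the transition state than at the reactant end of the path. Of every 100 steps computed alike whose labelled atoms bear over 0.10 e less charge, signs aside, at the transition state, acetonitrile in the conductor-like model lowers the barrier in 31, leaves it about the same in 38 and raises it in 31: this step is one of the 31 with the lower barrier; in SMD acetonitrile leaves this step's barrier about the same.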